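`O=[N+]([O-])/[CH:4]=[CH:6]/[CH:8]=[CH2:9].N#C[C:1](C#N)=[CH2:2]`

I start with what hangs on the reacting carbons. A nitro group sits on C4, at one end of the four-carbon chain. C9, at the other end, carries no group. Two cyano groups sit on C1, and C2 beside it is a methylene end.

Here is the step: `O=[N+]([O-])/[CH:4]=[CH:6]/[CH:8]=[CH2:9].N#C[C:1](C#N)=[CH2:2]>>N#C[C:1]1(C#N)[CH2:9][CH:8]=[CH:6][C@@H:4]([N+](=O)[O-])[CH2:2]1`. The step drawn here, read from left to right, is a Diels-Alder reaction.

I read the bonds off the drawing. C9-C1 forms and C4-C2 forms, so two new bonds close a six-membered carbon ring. C8-C6 rises to a double bond. C9-C8, C6-C4 and C1-C2 each drop to a single bond.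

The forecaster judged the pairing mismatched, because neither partner looked like a good donor. It expected weak charge transfer. It also expected a price for joining C9 to the doubly substituted C1. The barrier should then lie above that of a well-matched pair. The forecaster reasoned that turning two pi bonds into two sigma bonds should release much energy. It expected lost conjugation at the nitro and cyano groups to eat part of that gain.

Now I need a number. Unless something else is named, barriers are counted from the separated molecules and given in electronic energy, in the gas phase, at ωB97M-V/def2-TZVP//B3LYP-D3(BJ)/def2-SVP. The calculation gives a barrier of 16.9 kcal/mol at ωB97M-V/def2-TZVP//B3LYP-D3(BJ)/def2-SVP in the gas phase, in electronic energy, above the separated molecules. The blind forecast of 23.0 kcal/mol for the barrier in electronic energy above the separated molecules at ωB97M-V/def2-TZVP//B3LYP-D3(BJ)/def2-SVP in the gas phase turned out 6.1 kcal/mol too high.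

Where do I put the zero? The separated molecules are one start. The complex of the two partners is another. From that minimum I get a barrier of 21.5 kcal/mol at ωB97M-V/def2-TZVP//B3LYP-D3(BJ)/def2-SVP in the gas phase, in electronic energy, above the complex of the two partners. I check the gap between the two zeros on the level of the geometries. Counted from the complex of the two partners the barrier in electronic energy at B3LYP-D3(BJ)/def2-SVP in the gas phase is 6.3 kcal/mol higher than counted from the separated molecules. One caution: in a basis of this size each partner borrows the other's basis functions once the two are close, which lowers the complex and the transition state by a few kcal/mol against the separated molecules (basis-set superposition).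

Next I keep the geometries and change the level. Side by side, the barrier in electronic energy above the separated molecules in the gas phase, always with the saddle point and the minima on both sides as optimised at B3LYP-D3(BJ)/def2-SVP, comes to 10.5 kcal/mol at B3LYP-D3(BJ)/def2-SVP, 14.3 kcal/mol at B3LYP-D3(BJ)/def2-TZVP, 16.1 kcal/mol at M06-2X/def2-TZVP and 16.9 kcal/mol at ωB97M-V/def2-TZVP. One comparison stays within a single functional: going from B3LYP-D3(BJ)/def2-SVP to B3LYP-D3(BJ)/def2-TZVP//B3LYP-D3(BJ)/def2-SVP, in electronic energy in the gas phase, raises the barrier, counted from the separated molecules, by 3.8 kcal/mol. The other changes the functional too: going from B3LYP-D3(BJ)/def2-SVP to M06-2X/def2-TZVP//B3LYP-D3(BJ)/def2-SVP, in electronic energy in the gas phase, raises the barrier, counted from the separated molecules, by 5.6 kcal/mol.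

Where does the step lead? The step has a reaction energy of -44.8 kcal/mol at ωB97M-V/def2-TZVP//B3LYP-D3(BJ)/def2-SVP in the gas phase, in electronic energy, between the separate, relaxed molecules of the two sides. The blind forecast of -33.0 kcal/mol for the reaction energy in electronic energy between the separate, relaxed molecules of the two sides at ωB97M-V/def2-TZVP//B3LYP-D3(BJ)/def2-SVP in the gas phase turned out 11.8 kcal/mol too high. The path has a reaction energy of -39.0 kcal/mol at ωB97M-V/def2-TZVP//B3LYP-D3(BJ)/def2-SVP in the gas phase, in electronic energy, between the minima at the two ends of the path. It also has a reaction energy of -34.3 kcal/mol at B3LYP-D3(BJ)/def2-SVP in the gas phase, in electronic energy, between the minima at the two ends of the path.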